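`[H]/N=C1\[C-:7](C)[C@@H:5](C)[N+:4]1=C`

The bonds at stake are C5-N4 and C7-C5 in `[H]/N=C1\[C-:7](C)[C@@H:5](C)[N+:4]1=C>>[H]/N=C(\[C:7](C)=[CH:5]/C)[N:4]=C`. What changes in this step is this: a carbon-nitrogen bond breaks and a carbon-carbon single bond becomes a double bond; the class of this step holds steps that start from one molecule, taken from a public data set and computed anew, that share one pattern of such changes with it. In the steps of one class the same bonds change and the same ones share an atom; the members have at most 10 non-hydrogen atoms. Now my own walk through the drawing. The reactant is a single overall neutral molecule, a four-membered ring carrying two opposite formal charges. Ring members: C7, C5, N4 and one unlabelled carbon, which sits between C7 and N4. That unlabelled carbon has an exocyclic double bond to a nitrogen with one hydrogen on it. C7 carries the minus charge and a methyl group, and has no hydrogen. C5 is the drawn stereocentre, with one hydrogen and one methyl group. N4 carries the plus charge and has a double bond out of the ring to a methylene end. Note to self: the reacting bond at N4 is the ring bond to C5, while the bond from N4 to the unlabelled carbon stays. C5-N4 breaks, and the ring opens. C7-C5 rises to a double bond. The product is an open chain with no formal charges. New in it is the alkene between C7 and C5: C5 is now a stereocentre no more, C7 has lost its minus charge, and N4 is a neutral nitrogen with two carbon neighbours. The two barriers are taken from the minimum at the reactant end of the path; one level serves throughout, B3LYP-D3(BJ)/def2-SVP in the gas phase, for geometries and harmonic frequencies too; in this class one molecule passes through the saddle point. The zero-point energy is the vibrational energy left at absolute zero; the saddle point's share less the starting point's is added to the electronic barrier. This step's barrier goes from 15.5 kcal/mol in electronic energy to 14.4 kcal/mol with zero-point energy: by -1.1 kcal/mol. In the 74 steps counted for this class the median correction is -1.1 kcal/mol, four in five from -1.4 kcal/mol to -0.7 kcal/mol; this step's correction lies inside that range. Taking 1.1 kcal/mol off the electronic barrier of each of these steps gave the one with zero-point energy to within 0.4 kcal/mol in at least four cases in five: the margin to keep. Applied here the rule yields 14.4 kcal/mol, the calculation 14.4 kcal/mol; that leaves 0.0 kcal/mol, which is inside the margin.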